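Start with what the forecaster could see, and what not. It had the two drawn structures, the bonds that change, and the level and medium of the calculation. It had no energy, no length and no bond order. You are in the same position for a moment, so look at the reactant `[H]/[N:9]=[CH:1]/[C:6](C)=[C:2]=[N:3][CH2:8]C` and the product `C/[C:6]([C:2]1=[N:3][CH:8]1C)=[CH:1]/[NH2:9]`.

What can you read off the drawing? C2 is doubly bonded on one side to C6 and on the other to N3. N3 carries C8, a saturated carbon with a methyl group and the hydrogen H8. Going the other way from C2 you pass C6 and C1 and arrive at N9. In the product C8-C2 is a new bond, and it makes a three-membered ring of C2, N3 and C8. The C8-H8 bond is lost, and the former H8 now sits on N9, where N9-H8 is a new bond.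

How did the forecaster get from there to its guesses? The forecaster pictured the hydrogen moving to the nitrogen while the carbon-carbon bond would close in the same step. The forecaster reasoned that taking a hydrogen off a saturated carbon should be costly. It reasoned that the hydrogen would have a long way to travel, and that closing so small a ring would add to the cost. From all this it expected a high barrier. The forecaster judged that the product should lie above the reactant or close to it, so that the transition state should be late. It expected the hydrogen to be past the midpoint of its way to nitrogen. It expected the closing ring to force the two carbons near each other.

Now to the calculation, beginning with geometry. At the saddle point you find a C8-C2 distance of 1.69 Å at the transition state, against a C8-C2 distance of 1.46 Å at the product end of the path. For this carbon-carbon contact, the blind forecast of 1.98 Å for C8-C2 at the transition state is 0.29 Å longer than the calculated value.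

Where is the hydrogen? The optimised structure has a C8-H8 distance of 1.25 Å and an N9-H8 distance of 1.53 Å. The forecast of 1.30 Å for N9-H8 is 0.23 Å shorter than the calculated value.

How far have the bonds come? A word on terms: by bond order is meant the Wiberg bond order in the IAO basis, by charge the IAO charge, at B3LYP-D3(BJ)/def2-SVP. On that scale C8-C2 stands at 53% of its change in bond order at the transition state, and C8-H8 stands at 43% of its change in bond order. For the bond to nitrogen, N9-H8 stands at 31% of its change in bond order. As an overall figure, the three forming and breaking bonds have made 42% of their change in bond order on average. Concerning the place of the saddle point on the path, the blind forecast that the transition state would be late does not hold: this is a central transition state.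

That leaves the height. The convention comes in here: the level is ωB97M-V/def2-TZVP//B3LYP-D3(BJ)/def2-SVP in the gas phase and the energies are given in electronic energy, unless something else is named; a barrier is counted from the minimum at the reactant end of the path. The two ends of the path are separated by a 4.0 kcal/mol reaction energy in electronic energy between the minima at the two ends of the path at ωB97M-V/def2-TZVP//B3LYP-D3(BJ)/def2-SVP in the gas phase. The climb comes out as a 46.2 kcal/mol barrier in electronic energy above the minimum at the reactant end of the path at ωB97M-V/def2-TZVP//B3LYP-D3(BJ)/def2-SVP in the gas phase. As to that climb, the blind forecast of 42.0 kcal/mol for the barrier in electronic energy above the minimum at the reactant end of the path at ωB97M-V/def2-TZVP//B3LYP-D3(BJ)/def2-SVP in the gas phase lies 4.2 kcal/mol under the calculated value.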